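Question: in the step `C=C(N)[C:7](=[O:3])[CH:5](C)[O:6]C>>C=C(N)[C:7]1([O:6]C)[O:3][CH:5]1C`, which bonds change between which atoms, and what does the barrier of this step come to in two kinds of calculation? A class here gathers steps in which the same bonds change; in this step two carbon-oxygen bonds form, a carbon-oxygen bond breaks and a carbon-oxygen double bond becomes a single bond; its fellow members are steps that start from one molecule, from two public data sets, recomputed here. For the class it counts which bonds change and which of them share an atom, nothing else in the molecule; no member has more than 10 non-hydrogen atoms.

The reactant is an open-chain ketone, and C7 is its carbonyl carbon, doubly bonded to O3. C7 carries a vinyl group on one side, whose inner carbon bears an amino group and whose outer end is a methylene group. On the other side C7 is bonded to C5. C5 carries a methyl group, one hydrogen and a methoxy group, and the oxygen of that methoxy group is O6. Neither structure carries a formal charge, and the two structures are isomers: one molecule enters the step and one leaves it. The methoxy group changes carbon: C5-O6 breaks and C7-O6 forms. O3 gains a partner as C5-O3 forms, and C7-O3 drops to a single bond. What is new in the product is a three-membered ring of one oxygen and two carbons, with O3 bridging C5 and C7. C7 now bears O3, the methoxy group and the aminovinyl group, and C5 bears O3, the methyl group and one hydrogen. At the saddle point the reacting atoms form a ring of four atoms.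

Electronic energies in the gas phase, barriers from the minimum at the reactant end of the path; both levels on geometries from B3LYP-D3(BJ)/def2-SVP. The barrier of this step: 71.3 kcal/mol at B3LYP/def2-SVP; 71.4 kcal/mol at B3LYP-D3(BJ)/def2-SVP; the move, +0.1 kcal/mol. Among the 72 steps of its class computed alike the median move is -0.2 kcal/mol; between -0.8 kcal/mol and +0.4 kcal/mol lie eight of ten: this step lies inside that span. In the median the class hardly moves, by -0.2 kcal/mol: what matters is the allowance; what carries over to a next step computed alike is the barrier at B3LYP/def2-SVP plus the class's median, with an allowance of 0.6 kcal/mol, as an estimate of the barrier at B3LYP-D3(BJ)/def2-SVP: it held in eight of ten or more of these steps. With nothing added this step's barriers at B3LYP/def2-SVP and at B3LYP-D3(BJ)/def2-SVP lie 0.1 kcal/mol apart; adding the median gives 71.1 kcal/mol and leaves 0.3 kcal/mol: within the allowance; for this one step adding the median widens the miss. This step is itself among the 72 steps counted.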